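`C/[C:8](O)=[CH:7]\[C:2](N)=[O:4]`

C8-O4, C8-C7, C2-C7 and C2-O4 are the four bonds in play in `C/[C:8](O)=[CH:7]\[C:2](N)=[O:4]>>C[C@@:8]1(O)[O:4][C:2](N)=[CH:7]1`. Sorted by what happens to the bonds, this step stands with steps that start from one molecule, from a public data set, recomputed alike, in which likewise a carbon-oxygen bond forms, a carbon-carbon single bond becomes a double bond, a carbon-carbon double bond becomes a single bond and a carbon-oxygen double bond becomes a single bond. The sorting looks at the changing bonds and at which of them share an atom, at nothing beyond in the molecule; the members hold up to 9 non-hydrogen atoms.

The starting material is an open chain of four carbons, with an enol at one end and a primary amide at the other. C8 carries a methyl group and a hydroxyl group and has its double bond to C7. C7 carries one hydrogen and a single bond to C2. C2 is the amide carbon, with the amino group and a double bond to O4. Along the chain, O4 and C8 stand three bonds apart. C8-O4 forms, C8-C7 drops to a single bond, C2-C7 rises to a double bond and C2-O4 drops to a single bond. The step is an isomerisation: the product has the same atoms as the reactant. What is new in the product is a ring of four atoms, three carbons and one oxygen. C8 now bears a methyl group, a hydroxyl group, O4 and C7, four different neighbours, and is a stereocentre. C2 now bears the amino group beside the ring oxygen.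

Barriers from the minimum at the reactant end of the path, in electronic energy, in the gas phase, on geometries optimised at B3LYP-D3(BJ)/def2-SVP. 48.4 kcal/mol at M06-2X/def2-TZVP, 45.7 kcal/mol at ωB97M-V/def2-TZVP: this step's barrier moves by -2.7 kcal/mol between the two. Over 123 steps of the class, computed alike, that change has a median of -2.5 kcal/mol; its middle eight tenths run from -3.0 kcal/mol to -2.0 kcal/mol: this step lies inside that span. An estimate for a next step of the class computed alike: its barrier at M06-2X/def2-TZVP and the class's median on top, 0.5 kcal/mol either way, for the barrier at ωB97M-V/def2-TZVP; eight of ten or more of the counted steps bear that out. With nothing added this step's barriers at M06-2X/def2-TZVP and at ωB97M-V/def2-TZVP lie 2.7 kcal/mol apart; once the median is added the distance is 0.2 kcal/mol (the sum: 45.9 kcal/mol): within the allowance. This step is itself among the 123 steps counted.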